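This case begins with what the forecaster had in front of it: the structures of the two reactants and the two products, and the list of bonds that change. It could see which atoms carry formal charges and which hydrogens must change partners. It could see no number of the calculation. The height of the barrier and the lengths of the changing bonds at the saddle point were closed to it.

The step as drawn is `C[C@:9](Oc1ccccc1)([N@@H+:6]1CC[C@H]2CN(C(=O)c3cccc(Br)c3)CC[C@H]21)[O-:10].c1cc[nH:8][c:1](=[O:2])c1>>C[C@:9](Oc1ccccc1)([N:6]1CC[C@H]2CN(C(=O)c3cccc(Br)c3)CC[C@H]21)[OH:10].c1cc[n:8][c:1]([OH:2])c1`. The step is a proton relay via 2-pyridone that turns a zwitterionic tetrahedral adduct into the neutral form.

The structures can be read as follows. In the substrate, C9 carries a methyl group, a phenoxy group, the oxygen O10 and the nitrogen N6. O10 bears a formal negative charge. N6 bears a formal positive charge and the hydrogen H6, and it belongs to a fused bicyclic amine whose second nitrogen is acylated by a bromobenzoyl group. In the pyridone, H8 is bonded to the ring nitrogen N8, and O2 is bonded to C1. Two bonds form, O10-H8 and H6-O2, and two break, N6-H6 and N8-H8. In the products, N6 and O10 are both uncharged, O10 carries the former H8, O2 carries the former H6, and N8 bears no hydrogen.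

The forecaster judged the substrate to be a high-lying species with poorly supported charges. It reasoned that neutralising those charges should release a lot of energy, even after the cost of the tautomer change. The forecaster pictured a ring in which both protons could shift with little heavy-atom reorganisation, and it concluded that the barrier should be low. It expected zero-point loss to bring the free-energy barrier beneath the electronic one. From these considerations the forecaster inferred a single figure for the barrier.

The forecaster turned next to the two bonds of H6. It expected H8 to be largely delivered to O10 in the transition state, because it judged the alkoxide to be the strongest base present. It reasoned that the transfer of H6 should then govern the transition state, with the oxygen of a pyridonate-like partner pulling on that proton. The forecaster thought H6 should remain closer to N6 than to O2. In the forecaster's view N6-H6 should be stretched moderately from its normal length. It guessed a forming H6-O2 bond that would be longer than that stretched bond.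

Numbers mean gas-phase free energy (1 atm, 298 K, Grimme's treatment of low modes), counted from the minimum on the reactant side, unless noted; in that minimum the molecules lie together as one complex. A neural network potential named OrbMol v2 produced the coordinates and energies.

For the balance of the step, the computation finds a reaction energy that comes to -0.6 kcal/mol from the first minimum to the last, with the products still together as one complex. At this level, and between these two complexes, the computation shows less energy released than was forecast. For the saddle point it has a barrier of 1.5 kcal/mol. The blind forecast of 3.0 kcal/mol for the barrier lies 1.5 kcal/mol over the calculated value. The barrier belongs to a single starting conformer.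

The geometry comes next, and with it a definition: Wiberg bond orders are those of GFN2-xTB. The proton H8 shows an N8-H8 length of 1.05 Å at the path's start and N8-H8 at 1.34 Å in the transition state. On the oxygen side of the same proton stand O10-H8 at 1.16 Å in the transition state and O10-H8 at 0.99 Å at the path's end. The two bonds of H8 carry an O10-H8 bond order of 0.50 at the transition state and an N8-H8 bond order of 0.37. Among the heavy atoms, the computed structure shows a C9-O10 bond order of 1.14, an N6-C9 bond order of 0.79 and an O2-C1 bond order of 1.37.

The remaining proton is H6, and its bond to the ring nitrogen of the substrate shows N6-H6 at 1.03 Å at the path's start and N6-H6 at 1.08 Å at the saddle. The guess of 1.20 Å for N6-H6 is 0.12 Å longer than the calculated value. The two bonds of this proton carry an N6-H6 bond order of 0.74 and an H6-O2 bond order of 0.15. On the oxygen of the pyridone, the computed structures have H6-O2 of length 1.00 Å at the product end and H6-O2 at 1.55 Å at the saddle point. The forecast of 1.36 Å for H6-O2 is 0.19 Å shorter than the calculated value. The potential aims to copy ωB97M-V in def2-TZVPD. A fit to DFT on like steps lowered the energy of the saddle point by three tenths of a kcal/mol.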